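Which bonds change between the labelled atoms in the step `[H]/N=[C:8](\[N:1]=[C:6](N)N)[O:5]N>>N=[C:8]=[N:1][C:6](N)(N)[O:5]N`, how far and which way is its barrier corrected, and what margin does a further step of its class need? In the reactant `[H]/N=[C:8](\[N:1]=[C:6](N)N)[O:5]N`, C8 carries three groups: an imine nitrogen with one hydrogen on it, the oxygen O5, which bears an amino group, and N1. Next door, N1 is joined by its double bond to C6, and C6 carries two amino groups. This step is classed by the bonds that change in it: a carbon-oxygen bond forms, a carbon-oxygen bond breaks, a carbon-nitrogen single bond becomes a double bond and a carbon-nitrogen double bond becomes a single bond; the other members are steps that start from one molecule, taken from a public data set and computed anew, that share this pattern. For the class it counts which bonds change and which of them share an atom, nothing else in the molecule; no member has more than 9 non-hydrogen atoms. Both sides of the step hold the same atoms and no formal charge, so this is an isomerisation of one neutral molecule. The oxygen O5 changes its carbon partner: C8-O5 breaks and C6-O5 forms. C6-N1 drops to a single bond, and C8-N1 rises to a double bond. At the saddle point the reacting atoms C8, N1, C6 and O5 form a ring of four atoms. In the product `N=[C:8]=[N:1][C:6](N)(N)[O:5]N`, C8 bears two double bonds, one to the imine nitrogen and one to N1. That unit of nitrogen, carbon and nitrogen is a carbodiimide. C6 now bears four single bonds, to N1, to O5 and to its two amino groups. Measured from the minimum at the reactant end of the path, the two barriers share one level, B3LYP-D3(BJ)/def2-SVP, which also gave geometries and harmonic frequencies; the gas counts as ideal, 1 atm, 298.15 K; in this class one molecule passes through the saddle point. The Gibbs free energy of activation is the electronic barrier plus the changes in zero-point energy and thermal enthalpy, plus the entropy term, which is minus the temperature times the change in entropy. -1.0 kcal/mol: that is the correction of this step, whose barrier is 50.1 kcal/mol in electronic energy and 49.1 kcal/mol in free energy. In the 66 steps counted for this class the median correction is -1.5 kcal/mol, four in five from -2.9 kcal/mol to -0.5 kcal/mol; this step's correction lies inside that range. With only the electronic barrier of a further step in hand: take off 1.5 kcal/mol, keep 1.4 kcal/mol as margin; at least four of five counted steps lay inside. The rule's answer for this step is 48.6 kcal/mol, the calculated barrier 49.1 kcal/mol; they part by 0.5 kcal/mol: inside the margin.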